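`[BH3-:6][NH3+:8].COC[C:5](c1ccncc1)=[O:7]>>[BH2:6][NH2:8].COC[C@@H:5](c1ccncc1)[OH:7]`

`[BH3-:6][NH3+:8].COC[C:5](c1cccc(Cl)c1)=[O:7]>>[BH2:6][NH2:8].COC[C@H:5](c1cccc(Cl)c1)[OH:7]`

One class holds both reactions shown: taken from left to right as drawn, either one is a transfer of two hydrogens from an amine borane to a carbonyl group.

Same in both: the left-hand side has the amine borane, B6 bonded to N8 with three hydrogens on each atom, plus a ketone whose carbonyl carbon C5 holds a methoxymethyl arm and a double bond to O7. Same in both again: the right-hand side has a secondary alcohol plus B6 bonded to N8 with two hydrogens on each atom, and the formal charges of B6 and N8 are gone. New on the right: H8-O7 and H6-C5. Gone from the left: H8-N8 and B6-H6. C5-O7 drops to a single bond.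

The one changed group is the ring on C5: the 4-pyridyl member has a 4-pyridyl group there, the 3-chlorophenyl member a 3-chlorophenyl group. On both sides of both reactions the group is attached straight to C5, so it sits on an atom whose bonds change. In the 4-pyridyl member the ring nitrogen stands opposite the ring carbon bonded to C5, three bonds from it. In the 3-chlorophenyl member the chlorine stands on a ring carbon two ring bonds from that same carbon.

The level B3LYP-D3(BJ)/def2-SVP and the gas phase are common to the four reaction energies; reactants and products keep the structures optimised at B3LYP-D3(BJ)/def2-SVP, where their harmonic frequencies are computed as well; lower means further towards the negative; at 1.0 kcal/mol or less apart, two reaction energies are too close to call; one definition serves both members: right-hand side less left-hand side, taken between the separate, relaxed molecules of the two sides; the conditions behind a free energy are an ideal gas at 1 atm for each molecule, and 298.15 K.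

The 4-pyridyl member's reaction energy in electronic energy amounts to -21.5 kcal/mol, the 3-chlorophenyl member's to -20.1 kcal/mol; the difference comes to 1.4 kcal/mol, and the lower value belongs to the 4-pyridyl member.

For the reaction energy in free energy the calculation returns -20.1 kcal/mol for the 4-pyridyl member and -18.8 kcal/mol for the 3-chlorophenyl member: the 4-pyridyl member is lower in reaction energy by 1.3 kcal/mol.

Subtracting the 4-pyridyl member's reaction energy from the 3-chlorophenyl member's gives the energy of a formal exchange: the 3-chlorophenyl member's reaction forwards, the 4-pyridyl member's backwards.

The 4-pyridyl member's reaction energy shifts by +1.4 kcal/mol between electronic energy and free energy; the 3-chlorophenyl member's shifts by +1.3 kcal/mol; the difference reads +1.4 kcal/mol in electronic energy and +1.3 kcal/mol in free energy and so changes by 0.1 kcal/mol.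

For 271 pairs from 249 reactions of the class, signs aside, the median is 2.0 kcal/mol for a reaction energy's shift and 0.4 kcal/mol for a difference's change, and 0.8 kcal/mol bounds the change in eight pairs out of ten; of 198 pairs with a lower member in electronic energy, that member is still the lower in free energy in 184, the other one in none, and the call is too close in 14; this pair is part of that count.

For one more pair from the class, take the difference in free energy to be its value in electronic energy: within 0.8 kcal/mol of that value eight times out of ten; the lower member stays the lower in 184 of 198 pairs that can be ranked; for a single reaction energy the median shift is 2.0 kcal/mol, two times the difference's 0.4 kcal/mol or more; agreement between the two settings is counted; the accuracy of the harmonic treatment is a separate matter.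

For this pair the rule is off by 0.1 kcal/mol, a miss within the 0.8 kcal/mol that covers eight pairs in ten; the 4-pyridyl member stays the lower member, in electronic energy and in free energy.

How often such an estimate holds was counted on some computed cases of the class; for further cases it may hold less often.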